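`N[CH:6](/[CH:5]=[CH:9]\[NH2:4])[CH3:2]`

Study notes, one saddle point at several levels. Start from the drawing. C6 carries an amino group and the methyl carbon C2, and it is joined to C5. C5 and C9 share the double bond, and C9 carries the nitrogen N4, which holds H4 among its hydrogens. The reaction as drawn: `N[CH:6](/[CH:5]=[CH:9]\[NH2:4])[CH3:2]>>[H]/[N:4]=[CH:9]/[CH:5]=[CH:6]/N.[CH4:2]`.

Reading across the arrow, C2-H4 forms, while N4-H4 and C2-C6 break. The methyl carbon leaves with H4 as methane. C9-N4 rises to a double bond, C9-C5 drops to a single bond, and C5-C6 rises to a double bond, all in the same step. The amino group stays on C6. At the saddle point the reacting atoms form a ring of six atoms: C2, C6, C5, C9, N4 and H4.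

Open questions for this step: how high does the saddle point stand above the reactant minimum, what separates the two ends of the path, and how far do those numbers differ from one level to the next?

The saddle point and the minima on both sides were optimised at B3LYP-D3(BJ)/def2-SVP, and every other level here is a single point on those geometries. The level is B3LYP-D3(BJ)/def2-SVP in the gas phase and the energies are given in electronic energy, unless something else is named; a barrier is counted from the minimum at the reactant end of the path. The calculation finds a 47.3 kcal/mol barrier in electronic energy above the minimum at the reactant end of the path at B3LYP-D3(BJ)/def2-SVP in the gas phase. For the two ends of the path there is a reaction energy in electronic energy between the minima at the two ends of the path at B3LYP-D3(BJ)/def2-SVP in the gas phase that comes to 3.8 kcal/mol.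

Now the single points. Take the level whose name lacks only the dispersion tag, then the one with another functional and another basis set in its name.

The dispersion-free name gives a 48.2 kcal/mol barrier in electronic energy above the minimum at the reactant end of the path at B3LYP/def2-SVP//B3LYP-D3(BJ)/def2-SVP in the gas phase. Beside it stands a reaction energy in electronic energy between the minima at the two ends of the path at B3LYP/def2-SVP//B3LYP-D3(BJ)/def2-SVP in the gas phase that comes to 1.8 kcal/mol. Set against B3LYP-D3(BJ)/def2-SVP, B3LYP/def2-SVP//B3LYP-D3(BJ)/def2-SVP moves the barrier, counted from the minimum at the reactant end of the path, by 0.9 kcal/mol, which counts as about the same, both in electronic energy in the gas phase.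

On to the remaining level, still on the same structures. Here the step has a 55.6 kcal/mol barrier in electronic energy above the minimum at the reactant end of the path at ωB97M-V/def2-TZVP//B3LYP-D3(BJ)/def2-SVP in the gas phase. For the ends of the path this single point has a reaction energy in electronic energy between the minima at the two ends of the path at ωB97M-V/def2-TZVP//B3LYP-D3(BJ)/def2-SVP in the gas phase that comes to 7.7 kcal/mol. Set against B3LYP-D3(BJ)/def2-SVP, ωB97M-V/def2-TZVP//B3LYP-D3(BJ)/def2-SVP raises the barrier, counted from the minimum at the reactant end of the path, by 8.3 kcal/mol, both in electronic energy in the gas phase.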